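`C1CC1/[CH:1]=[CH:3]/[CH:8]=[CH2:2].CC(=O)OC[CH:6]=[O:7]`

The bonds to make are C2-C6 and C1-O7, and the reaction as drawn is `C1CC1/[CH:1]=[CH:3]/[CH:8]=[CH2:2].CC(=O)OC[CH:6]=[O:7]>>CC(=O)OC[C@H:6]1[CH2:2][CH:8]=[CH:3][C@@H:1](C2CC2)[O:7]1`. C6-O7 drops to a single bond, C2-C8 and C3-C1 drop to single bonds as well, and C8-C3 rises to a double bond. A ring of six atoms closes, with the acetoxymethyl group on C6 and the cyclopropyl group on C1.

What is changed, and where does the change sit? The comparison reaction is `[CH2:2]=[CH:8][CH:3]=[CH2:1].CC(=O)OC[CH:6]=[O:7]>>CC(=O)OC[C@@H:6]1[CH2:2][CH:8]=[CH:3][CH2:1][O:7]1`. It uses the same carbonyl partner, `CC(=O)OC[CH:6]=[O:7]`, and carries a hydrogen on C1 in place of the cyclopropyl group. The varied position lies on an atom that gains a bond: C1 is the diene end that takes up O7. C2, the opposite diene end, is a methylene end in both reactions and bonds to C6.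

That leaves several questions open. What does the group do to the barrier? Does it touch only the bond at its own carbon, or also the bond at the opposite end of the diene? And does it alter where the reaction ends?

The barrier comes first, and for it energies are given in electronic energy at ωB97M-V/def2-TZVP//B3LYP-D3(BJ)/def2-SVP in the gas phase and a barrier is counted from the separated molecules, unless something else is named. In the calculation, from the hydrogen member to the cyclopropyl member the barrier in electronic energy above the separated molecules at ωB97M-V/def2-TZVP//B3LYP-D3(BJ)/def2-SVP in the gas phase goes down by 4.2 kcal/mol, from 23.5 kcal/mol to 19.3 kcal/mol.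

What has happened at the changed carbon when the transition state is reached? Take C1-O7. C1-O7 at the transition state of the hydrogen member, 2.06 Å, is shorter than that bond at the transition state of the cyclopropyl member, 2.20 Å. Throughout, bond orders are Wiberg bond orders in the IAO basis, at B3LYP-D3(BJ)/def2-SVP. On that count, the share of its change in bond order that C1-O7 has made at the transition state of the hydrogen member, 35%, is larger than that at the transition state of the cyclopropyl member, 27%.

What of C2-C6, the bond at the end of the diene that carries no group? C2-C6 at the transition state of the cyclopropyl member, 1.94 Å, is shorter than that bond at the transition state of the hydrogen member, 2.04 Å. By the same measure, the share of its change in bond order that C2-C6 has made at the transition state of the cyclopropyl member, 53%, is larger than that at the transition state of the hydrogen member, 47%.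

Within the cyclopropyl member, which of the two new bonds has come further? At the transition state of the cyclopropyl member, C2-C6 is further along than C1-O7.

Where does each saddle point stand on its path? The transition state of the cyclopropyl member is early, and the transition state of the hydrogen member is central.

Where does each reaction end, once the ring is closed? The reaction energy in electronic energy between the separate, relaxed molecules of the two sides at ωB97M-V/def2-TZVP//B3LYP-D3(BJ)/def2-SVP in the gas phase for the hydrogen member, -27.8 kcal/mol, and that for the cyclopropyl member, -28.8 kcal/mol, are about the same.

How do the two barriers compare when taken from the geometry calculations themselves? In the calculation, the barrier in electronic energy above the separated molecules at B3LYP-D3(BJ)/def2-SVP in the gas phase for the cyclopropyl member, 13.5 kcal/mol, is lower than that for the hydrogen member, 17.4 kcal/mol.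

Does the barrier go along with the C2-C6 distance at the transition state in this pair?

In this pair the lower barrier in electronic energy above the separated molecules at ωB97M-V/def2-TZVP//B3LYP-D3(BJ)/def2-SVP in the gas phase goes with the shorter C2-C6 distance at the transition state.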